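`[H]/N=[CH:6]/[CH3:8].[H]/[N:5]=[N:2]/[H]`

Let me start with the bonds. H6-N2 forms and H8-N5 forms. C6-H6 breaks and C8-H8 breaks. That makes two bonds made and two bonds lost, all of them to hydrogen.

Now the molecules. I have `[H]/N=[CH:6]/[CH3:8]` and `[H]/[N:5]=[N:2]/[H]`. In the imine, C6 carries H6, and its neighbour C8 carries H8. In the other molecule, N2 and N5 are joined by a double bond. I hand H6 to N2. I hand H8 to N5. What is left behind is `N=[C:6]=[CH2:8]`, where C8-C6 rises to a double bond. The nitrogen partner becomes `[NH2:2][NH2:5]`, where N2-N5 drops to a single bond.

I count the reacting atoms at the saddle point: C6, H6, N2, N5, H8, C8. They form a ring of six atoms. The whole step is `[H]/N=[CH:6]/[CH3:8].[H]/[N:5]=[N:2]/[H]>>N=[C:6]=[CH2:8].[NH2:2][NH2:5]`.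

The saddle point and the minima on both sides were optimised at B3LYP-D3(BJ)/def2-SVP in the gas phase. Every other level is a single point on those geometries. How high is the barrier? How much does the number move when I change the level? What does the dispersion term do to it?

I need a convention before any energy: unless something else is named, an energy here is an electronic energy at B3LYP-D3(BJ)/def2-SVP in the gas phase, and a barrier is counted from the separated molecules.

Shifts come before barriers. I begin with the dispersion term: at B3LYP-D3(BJ)/def2-SVP, in electronic energy, the D3(BJ) dispersion term lowers the barrier, counted from the separated molecules, by 3.4 kcal/mol. Then I turn to the other level, and the calculation finds that in electronic energy in the gas phase, the change from B3LYP-D3(BJ)/def2-SVP to M06-2X/def2-TZVP//B3LYP-D3(BJ)/def2-SVP raises the barrier, counted from the separated molecules, by 11.7 kcal/mol.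

Now the barriers themselves, level after level: on the geometries optimised at B3LYP-D3(BJ)/def2-SVP, the saddle point's and those of the minima on both sides, the barrier in electronic energy above the separated molecules in the gas phase comes to 40.6 kcal/mol at B3LYP-D3(BJ)/def2-SVP, 44.0 kcal/mol at B3LYP/def2-SVP and 52.2 kcal/mol at M06-2X/def2-TZVP.

The reaction energies get their own turn. At the geometry's own level I have a reaction energy in electronic energy between the separate, relaxed molecules of the two sides at B3LYP-D3(BJ)/def2-SVP in the gas phase that comes to 9.7 kcal/mol. With the dispersion term left out, the computed result is a reaction energy in electronic energy between the separate, relaxed molecules of the two sides at B3LYP/def2-SVP//B3LYP-D3(BJ)/def2-SVP in the gas phase that comes to 9.3 kcal/mol. The single points at the remaining level yield a reaction energy in electronic energy between the separate, relaxed molecules of the two sides at M06-2X/def2-TZVP//B3LYP-D3(BJ)/def2-SVP in the gas phase that comes to 6.1 kcal/mol.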